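Given `C[CH:9]=[C:7]=O.c1csc([CH:2]=[O:8])c1>>C[C@@H:9]1[C:7](=O)[O:8][C@H:2]1c1cccs1`, with C9-C2 and C7-O8 to be made and the double bonds C9-C7 and C2-O8 each to give up a bond, how far does the barrier of this step depend on the kind of calculation?

The step drawn here, read from left to right, is a [2+2] cycloaddition of a ketene with a carbonyl compound to a beta-lactone.

Let us take the two partners one at a time, reading only what is drawn. The ketene is `C[CH:9]=[C:7]=O`. Its C7 has two neighbours, C9 and a terminal oxygen, with a double bond to each. Its C9 carries a methyl group and a hydrogen besides the double bond to C7. The carbonyl compound is `c1csc([CH:2]=[O:8])c1`, an aldehyde. Its C2 carries a hydrogen and a thiophene ring, attached through a ring carbon next to the sulfur, and a double bond runs from C2 to O8. O8 has no other neighbour. The thiophene ring has five ring atoms, and none of them carries a label. Neither partner bears a formal charge.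

Now the changes. Two bonds form: C9 joins C2 in a new carbon-carbon bond, and C7 joins O8 in a new carbon-oxygen bond. C9-C7 drops to a single bond. C2-O8 drops to a single bond. Each of these two atom pairs stays joined, and no bond breaks outright.

The product, `C[C@@H:9]1[C:7](=O)[O:8][C@H:2]1c1cccs1`, has a new four-membered ring made of C9, C7, O8 and C2. C7 now bears its terminal oxygen as a ring carbonyl group, C9 keeps its methyl group and hydrogen, and C2 keeps its hydrogen and thiophene ring. C9 and C2 are both drawn as stereocentres.

On geometries from B3LYP-D3(BJ)/def2-SVP throughout: electronic energies in the gas phase, with barriers from the separated molecules. -4.3 kcal/mol: by so much this step's barrier moves from B3LYP/def2-SVP, 19.4 kcal/mol, to B3LYP-D3(BJ)/def2-SVP, 15.1 kcal/mol. The class's own record, 357 steps computed alike: a median move of -5.8 kcal/mol, eight of ten from -7.6 kcal/mol to -4.4 kcal/mol: this step lies over the upper end of that span. What to allow for on a next step of this class computed alike: 1.8 kcal/mol around the barrier at B3LYP/def2-SVP with the class's median added, as in eight of ten or more of these steps. For this step the sum is 13.6 kcal/mol and the barrier at B3LYP-D3(BJ)/def2-SVP 15.1 kcal/mol: 1.5 kcal/mol apart, within the allowance. B3LYP-D3(BJ)/def2-SVP puts this step's barrier too low: on the same geometries ωB97M-V/def2-TZVP gives 22.6 kcal/mol.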